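`[H]/N=[C:3](/N)[CH2:7][N:2]=[C:6]=O`

Which bonds have to be made and which broken among C3, C6, C7 and N2 in `[H]/N=[C:3](/N)[CH2:7][N:2]=[C:6]=O>>[H]/N=[C:3](/N)[N:2]1[C:6](=O)[CH2:7]1`? The bonds that change in this step: a carbon-carbon bond forms, a carbon-nitrogen bond forms, a carbon-carbon bond breaks and a carbon-nitrogen double bond becomes a single bond; the members of its class, steps that start from one molecule, drawn from a public data set and recomputed here, share this pattern. The sorting looks at the changing bonds and at which of them share an atom, at nothing beyond in the molecule; the members hold up to 10 non-hydrogen atoms.

What is the starting molecule? It is an open chain with an amidine unit at one end and an isocyanate group at the other. C3 is the amidine carbon: it bears an amino group and a doubly bonded nitrogen that carries one hydrogen. C7 is a methylene carbon bonded to C3 and to N2. N2 is doubly bonded to C6, and C6 is doubly bonded to oxygen.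

What happens at C3? C7-C3 breaks and C3-N2 forms, so C3 has N2 as its neighbour in place of C7.

What happens at C6? C7-C6 forms, and N2-C6 drops to a single bond.

What shape do the reacting atoms take at the saddle point? There they form a ring of four atoms.

What is new in the product? It holds a three-membered ring of N2, C6 and C7. N2 bears the amidine carbon C3 outside this ring, C6 is now a ring carbonyl carbon, and C7 is a ring methylene carbon.

In this class one molecule passes through the saddle point; level, geometries and harmonic frequencies: B3LYP-D3(BJ)/def2-SVP, gas phase; both barriers count from the minimum at the reactant end of the path. At absolute zero the vibrations still hold energy, the zero-point energy; its change up to the saddle point corrects the electronic barrier. In electronic energy the barrier is 99.8 kcal/mol, with zero-point energy 96.9 kcal/mol: this step's correction comes to -2.9 kcal/mol. 99 steps counted for the class: a median correction of -2.4 kcal/mol, four in five between -3.3 kcal/mol and -1.5 kcal/mol; this step's correction lies inside that range. Taking 2.4 kcal/mol off the electronic barrier of each of these steps gave the one with zero-point energy to within 0.9 kcal/mol in at least four cases in five: the margin to keep. On this step the rule predicts 97.4 kcal/mol, the calculation finds 96.9 kcal/mol, 0.5 kcal/mol away, inside the margin.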